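`C[c:8]1c(=O)o[cH:6][cH:4][cH:1]1.FC(F)(F)[C:3]#[CH:7]>>C[C@@:8]12C(=O)O[C@@H:6]([CH:4]=[CH:1]1)[CH:7]=[C:3]2C(F)(F)F`

`C[c:8]1c(=O)o[cH:6][cH:4][cH:1]1.c1csc([C:3]#[CH:7])c1>>C[C@:8]12C(=O)O[C@H:6]([CH:4]=[CH:1]1)[CH:7]=[C:3]2c1cccs1`

The pair shown is made of two reactions of a single class: each time, from left to right as drawn, a Diels-Alder reaction of a 2-pyrone with an alkyne.

The single change between the two structures: the trifluoromethyl member has a trifluoromethyl group on C3 of the alkyne, and the 2-thienyl member has a 2-thienyl group there, attached through the ring carbon next to sulfur. Left-hand side, each member: two separate molecules, the pyrone with its methyl group on C8, and a terminal alkyne with its hydrogen on C7. Right-hand side, each member: one bicyclic molecule, with three two-atom bridges between C8 and C6. These bridges are C1 and C4, C3 and C7, and the carbonyl carbon and ring oxygen of the lactone. New on the right-hand side: C8-C3 and C6-C7. As drawn, nothing is gone; the bonds between the atoms of the left-hand side all remain, and some change type. C3-C7 is triple on the left and double on the right. The pyrone ring is drawn aromatic on the left; on the right, C8-C1 and C4-C6 are single bonds and C1-C4 is a double bond. Position of the changed group, on each side: directly on C3, an atom whose bonds change. C3 is one end of the new bond C8-C3 and one end of C3-C7. On the right-hand side, C3 has C8 and C7 as ring neighbours, and C6 is two bonds from C3 through C7.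

What is compared throughout is the electronic reaction energy in the gas phase; one definition serves both members: right-hand side less left-hand side, taken between the separate, relaxed molecules of the two sides; lower means further towards the negative; at 1.0 kcal/mol or less apart, two reaction energies are too close to call; structures are not part of the comparison: reactants and products are those optimised at B3LYP-D3(BJ)/def2-SVP for both levels.

The trifluoromethyl member has a reaction energy of -39.4 kcal/mol at M06-2X/def2-TZVP, the 2-thienyl member one of -31.1 kcal/mol, so that the trifluoromethyl member lies 8.3 kcal/mol lower.

The trifluoromethyl member's reaction energy at ωB97M-V/def2-TZVP amounts to -43.9 kcal/mol, the 2-thienyl member's to -36.4 kcal/mol, so that the trifluoromethyl member lies 7.5 kcal/mol lower.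

The 2-thienyl member's reaction energy less the trifluoromethyl member's equals the energy of an exchange on paper, in which the 2-thienyl member's reaction runs forwards and the trifluoromethyl member's backwards.

The trifluoromethyl member's reaction energy shifts by -4.5 kcal/mol between M06-2X/def2-TZVP and ωB97M-V/def2-TZVP; the 2-thienyl member's shifts by -5.3 kcal/mol: the difference goes from +8.3 kcal/mol to +7.5 kcal/mol, a change of 0.8 kcal/mol.

From 320 reactions of this class 550 pairs were formed and counted: this change of level shifts a reaction energy by 4.8 kcal/mol and the difference within a pair by 0.5 kcal/mol, median sizes; in eight pairs out of ten the difference changes by at most 0.8 kcal/mol; for the 435 pairs that can be ranked at M06-2X/def2-TZVP, the ranking at ωB97M-V/def2-TZVP is the same in 402, reversed in none and too close to call in 33; the pairs counted for the class include this pair.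

If a further pair from the class is to be judged, carry the difference at M06-2X/def2-TZVP over unchanged; eight times out of ten the difference at ωB97M-V/def2-TZVP lies within 0.8 kcal/mol of that; of the 435 ranked pairs the ranking survives in 402; for a single reaction energy the median shift is 4.8 kcal/mol: at least twice a difference's 0.5 kcal/mol; what is measured is the change of level, not the error of either level.

For this pair the rule is off by 0.8 kcal/mol, a miss within the 0.8 kcal/mol that covers eight pairs in ten; at M06-2X/def2-TZVP as at ωB97M-V/def2-TZVP, the lower reaction energy belongs to the trifluoromethyl member.

How often such an estimate holds was counted on some computed cases of the class; for further cases it may hold less often.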